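The reactant `COC(OC)[C:4]([N:6](C)[CH2:3][CH:9]=[CH2:7])=[CH2:5]` carries three groups on the nitrogen N6: a methyl group, the allyl chain that begins at C3, and the vinylic carbon C4. C4 in turn bears a terminal methylene, C5, and a carbon with two methoxy groups. The allyl chain runs from C3 through C9 to the terminal methylene C7. The chain of reacting atoms is therefore C5, C4, N6, C3, C9, C7.

Which bonds must change to reach `COC(OC)/[C:4](=[N:6]/C)[CH2:5][CH2:7][CH:9]=[CH2:3]`? C5-C7 forms and N6-C3 breaks. C4-N6 rises to a double bond, and C3-C9 rises to a double bond. C5-C4 drops to a single bond, and C9-C7 drops to a single bond. At the transition state the reacting atoms form a ring of six atoms in a chair shape.

What would one expect from the structures alone? The forecaster reasoned that the lone pair on nitrogen would feed into the bond to the allylic carbon and weaken it, so that the cleavage should run before the carbon-carbon bond making; the premise is mistaken, since that lone pair conjugates with the enamine double bond and cannot feed into nitrogen's own sigma bond. The forecaster judged that a pericyclic shift of this kind would have a central transition state. It reasoned that the nitrogen would push electron density toward the methylene carbon of the enamine, and it thought the group with the two methoxy substituents would do nothing much for the rate. The forecaster mistakenly assumed that enamines rearrange more easily than their oxygen counterparts (neutral N-allyl enamines generally rearrange less easily than allyl vinyl ethers), and its estimate of the barrier should be read against that thought. The forecaster pictured a single passage over one transition state, and it expected no intermediate on the way.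

Two conventions are needed for following the path. For the energies, the level is B3LYP-D3(BJ)/def2-SVP in the gas phase and the energies are given in electronic energy, unless something else is named; a barrier is counted from the minimum at the reactant end of the path. For the bonds, by bond order is meant the Wiberg bond order in the IAO basis, by charge the IAO charge.

Where do the two ends of the chain stand on the way up? The distance between the two methylene carbons and the link from nitrogen to the allyl group are the things to look at: 23% into the stretch of the path in which the bonds change, the electronic energy at B3LYP-D3(BJ)/def2-SVP in the gas phase stands at 24.5 kcal/mol above the minimum at the reactant end of the path; C5-C7 is 2.46 Å long (bond order 0.12), N6-C3 is 1.65 Å long (0.84).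

How high is the top? At the saddle point the molecule has a 36.3 kcal/mol barrier in electronic energy above the minimum at the reactant end of the path at B3LYP-D3(BJ)/def2-SVP in the gas phase. A single-point energy on the same geometry yields a 39.5 kcal/mol barrier in electronic energy above the minimum at the reactant end of the path at ωB97M-V/def2-TZVP//B3LYP-D3(BJ)/def2-SVP in the gas phase. On the height, the blind forecast of 26.0 kcal/mol for the barrier in electronic energy above the minimum at the reactant end of the path at B3LYP-D3(BJ)/def2-SVP in the gas phase was 10.3 kcal/mol too low.

Where on the path does that top lie? The blind forecast that the transition state would be central holds: judged by how far the bond changes have come, the transition state is central.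

Now the sequence of the two sigma bonds. The forecast that N6-C3 would change before C5-C7 along the path stays open: the calculation does not settle it.

Does anything interrupt the journey between the two ends? The forecast that the path would run in one stage holds: the path runs in one stage.

What remains is the product side, where the same two distances are worth reading again: 96% into the stretch of the path in which the bonds change, the electronic energy at B3LYP-D3(BJ)/def2-SVP in the gas phase stands at 11.9 kcal/mol above the minimum at the reactant end of the path; C5-C7 is 1.65 Å long (bond order 0.91), N6-C3 is 2.46 Å long (0.06).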